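Which groups sit on the reacting atoms of `COC(=O)C[C:1]#[N+:8][CH-:4]/[CH:2]=[N:5]/C>>COC(=O)C[c:1]1[n:5](C)[cH:2][cH:4][n:8]1`? C1 carries a methylene group, and that methylene leads on to the ester group; N5 carries a methyl group.

The step drawn here, read from left to right, is a ring closure of a C-imidoyl nitrile ylide to an imidazole.

What is the molecule on the left? It is an open chain: C1 is triple-bonded to N8, N8 is singly bonded to C4, C4 is singly bonded to C2, and C2 is double-bonded to N5. N8 bears a formal positive charge and C4 a formal negative charge. C4 and C2 each bear one hydrogen.

What is the molecule on the right? It is a neutral imidazole, a five-membered ring. The ring runs from C1 through N5, C2, C4 and N8 and back to C1, and N8 bears no substituent.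

Which bonds are new, and which are gone? C1-N5 is the new bond, and it closes the ring. No bond between the labelled atoms is gone. C2-N5 drops to a single bond and C4-C2 rises to a double bond. C1-N8, a triple bond on the left, is a double bond in a drawing of the ring with alternating bonds.

Both levels are run on one set of geometries, from B3LYP-D3(BJ)/def2-SVP; all energies are electronic energies in the gas phase; each reaction energy is taken between the reactant and the product, each at its lowest located minimum.

This step's reaction energy is -67.0 kcal/mol at M06-2X/def2-TZVP and -68.4 kcal/mol at ωB97M-V/def2-TZVP: the reaction energy shifts by -1.4 kcal/mol.

In this class, with 77 steps counted, the shift has a median of -1.7 kcal/mol, eight of ten from -2.6 kcal/mol to -1.3 kcal/mol; this step is among those counted and lies inside that span.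

On a further step of the class, the class's rule gives that step's reaction energy at ωB97M-V/def2-TZVP as the one at M06-2X/def2-TZVP less 1.7 kcal/mol, usually to within 0.9 kcal/mol (how far that span reaches from its median); the margin is on the shift between the two levels alone, not on how accurate either level is; in this class the margin exceeds half of the median shift (0.9 kcal/mol against 1.7 kcal/mol): eight of ten counted steps shift the same way, by anything from -2.6 kcal/mol to -1.3 kcal/mol, so the rule gives the direction rather than the size.

On this step: -67.0 kcal/mol less 1.7 kcal/mol gives -68.7 kcal/mol, against -68.4 kcal/mol at ωB97M-V/def2-TZVP, 0.3 kcal/mol away, inside the margin; the rule aside, 1.4 kcal/mol separates the value at M06-2X/def2-TZVP from the value at ωB97M-V/def2-TZVP.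

How often such an estimate holds was counted on some computed cases of the class; for further cases it may hold less often.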